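`C[S@@:5](=[O:9])[CH2:1][CH2:2]CC#N`

A methyl group, the oxygen O9 and the methylene carbon C1 sit on the sulfur S5, and the neighbouring carbon C2 carries the hydrogen H2 and a cyanomethyl group: `C[S@@:5](=[O:9])[CH2:1][CH2:2]CC#N>>C[S:5][OH:9].N#CC[CH:2]=[CH2:1]`. As drawn, from left to right, this step is a sulfoxide syn elimination. The reactant, `C[S@@:5](=[O:9])[CH2:1][CH2:2]CC#N`, is one open-chain molecule, and its sulfur is drawn as a stereocentre. Its carbon chain runs from S5 through C1 and C2 to another methylene carbon and ends in the cyano group. The sulfur also holds the methyl group, which stands apart from the chain, and the oxygen, which is doubly bonded to S5 as drawn. Along the bonds of the drawing, the path from O9 to H2 passes through S5, C1 and C2. Five atoms take part in the change: S5, O9, C1, C2 and H2. The H2-C2 bond breaks and the H2-O9 bond forms, and the hydrogen passes from carbon to oxygen. The C1-S5 bond breaks in the same step, and the one molecule of the reactant becomes two. The C2-C1 bond rises to a double bond, and the S5-O9 bond drops to a single bond. The cyano group and the methylene carbon that carries it appear unaltered on the carbon side. The sulfur fragment, `C[S:5][OH:9]`, is methanesulfenic acid, in which S5 bears the methyl group and O9 now bears the former H2. The carbon fragment, `[CH2:1]=[CH:2]CC#N`, is an alkene with a methylene end at C1, and C2 keeps its cyanomethyl group. Electronic energies in the gas phase, barriers from the reactant at its lowest located minimum; both levels on geometries from B3LYP-D3(BJ)/def2-SVP. This step's barrier reads 22.6 kcal/mol at B3LYP-D3(BJ)/def2-SVP and 35.2 kcal/mol at ωB97M-V/def2-TZVP, a move by +12.6 kcal/mol. Of its class 60 steps are computed alike: for them that move has a median of +12.1 kcal/mol, and eight of ten lie between +9.3 kcal/mol and +13.9 kcal/mol: this step lies inside that span. The barrier at B3LYP-D3(BJ)/def2-SVP with the class's median added came within 2.8 kcal/mol of the barrier at ωB97M-V/def2-TZVP in eight of ten or more of these steps: allow for as much on a next step of the class. On this step itself 22.6 kcal/mol with the median added gives 34.7 kcal/mol, 0.5 kcal/mol from the 35.2 kcal/mol at ωB97M-V/def2-TZVP: within that allowance; taken as it is, the barrier at B3LYP-D3(BJ)/def2-SVP misses that at ωB97M-V/def2-TZVP by 12.6 kcal/mol; this step is one of the 60 steps counted.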